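Bonds to make and unmake, read off `FC(F)(F)[C:9]#[N+:4][O-:1].N#CC[N:2]=[CH2:3]>>N#CC[N:2]1[C:9](C(F)(F)F)=[N:4][O:1][CH2:3]1`: C9-N2 and O1-C3 are the new ones, and C9-N4 and N2-C3 are the old ones that change order.

The step drawn here, read from left to right, is a 1,3-dipolar cycloaddition of a nitrile oxide to an imine.

Notes on the partners. The nitrile oxide `[O-:1][N+:4]#[C:9]C(F)(F)F` is the chain C9, N4, O1: C9 is triple-bonded to N4, N4 is single-bonded to O1, and the formal plus stands on N4 with the formal minus on O1. The trifluoromethyl group stands on C9, and it is the one substituent on this partner. The imine `[CH2:3]=[N:2]CC#N` has its double bond between N2 and C3, and it carries no formal charges. C3 is a methylene end with two hydrogens. N2 bears a cyanomethyl group, a methylene linked to a cyano group. That cyano group appears unchanged on the right of the arrow.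

Pairing of the ends, as drawn: C9 goes to N2 and O1 goes to C3. So the carbon end of the nitrile oxide takes the imine nitrogen, and the oxygen end takes the methylene carbon. C9-N4 drops to a double bond. N2-C3 drops to a single bond. O1-N4 is drawn single on both sides. At the saddle point the reacting atoms form a ring of five atoms.

New in `N#CC[N:2]1[CH2:3][O:1][N:4]=[C:9]1C(F)(F)F`: a five-membered ring of N2, C9, N4, O1 and C3, with both formal charges gone. C9 now bears the trifluoromethyl group, N2 and a double bond to N4. N2 bears the cyanomethyl group and links C9 to C3. C3 is a methylene linking N2 to O1.

Electronic energies in the gas phase, barriers from the separated molecules; both levels on geometries from B3LYP-D3(BJ)/def2-SVP.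

Between B3LYP/def2-SVP and B3LYP-D3(BJ)/def2-SVP this step's barrier moves by -5.5 kcal/mol: from 12.0 kcal/mol to 6.5 kcal/mol.

Over 50 steps of the class, computed alike, that change has a median of -7.6 kcal/mol; its middle eight tenths run from -9.2 kcal/mol to -5.6 kcal/mol: this step lies over the upper end of that span.

What to allow for on a next step of this class computed alike: 2.0 kcal/mol around the barrier at B3LYP/def2-SVP with the class's median added, as in eight of ten or more of these steps.

On this step itself 12.0 kcal/mol with the median added gives 4.4 kcal/mol, 2.1 kcal/mol from the 6.5 kcal/mol at B3LYP-D3(BJ)/def2-SVP: outside that allowance; taken as it is, the barrier at B3LYP/def2-SVP misses that at B3LYP-D3(BJ)/def2-SVP by 5.5 kcal/mol; this step is itself among the 50 steps counted.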